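The bonds to make and break, named by atom labels, come off this drawing: `CC1O[CH:3]([OH:1])[CH2:7]O[C:2]1=[O:6]>>CC(O[CH:3]=[O:1])[C:2]1([OH:6])O[CH2:7]1`. The steps of one class all share one pattern of changing bonds between the same elements; in this step a carbon-carbon bond forms, a hydrogen-oxygen bond forms, a carbon-carbon bond breaks, a hydrogen-oxygen bond breaks, a carbon-oxygen single bond becomes a double bond and a carbon-oxygen double bond becomes a single bond; the members are steps that start from one molecule, taken from two public data sets and computed anew. The sorting looks at the changing bonds and at which of them share an atom, at nothing beyond in the molecule; the members hold up to 10 non-hydrogen atoms. C7-C2 forms and C3-C7 breaks, which hands the methylene carbon C7 from C3 over to C2. O1-H1 breaks and O6-H1 forms, which carries H1 from one oxygen to the other. C3-O1 rises to a double bond and C2-O6 drops to a single bond. The reactant is a ring of six atoms, four carbons and two oxygens. C3 is a hemiacetal carbon: it bears one hydrogen, the hydroxyl oxygen O1 with H1, and a ring oxygen. C7 bears two hydrogens and the other ring oxygen, which is bonded to C2. C2 is the lactone carbonyl carbon, with O6 as its double-bonded oxygen, and its remaining neighbour is the ring carbon that carries the methyl group. At the saddle point the reacting atoms form a ring of six atoms: C3, C7, C2, O6, H1 and O1. The product holds a new three-membered ring, an oxirane of C2, C7 and the oxygen between them. In it C2 bears a hydroxyl group, and C3 has become a formate carbon.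
The geometries come from B3LYP-D3(BJ)/def2-SVP; the barriers, electronic energies in the gas phase, count from the minimum at the reactant end of the path. Between B3LYP-D3(BJ)/def2-SVP and ωB97M-V/def2-TZVP this step's barrier moves by +2.7 kcal/mol: from 67.0 kcal/mol to 69.7 kcal/mol. In its class, 178 steps computed alike, the same change comes to +4.3 kcal/mol in the median and to between +1.9 kcal/mol and +7.0 kcal/mol in eight of ten: this step lies inside that span. Take the barrier at B3LYP-D3(BJ)/def2-SVP of a next step computed alike and add the median of its class; the barrier at ωB97M-V/def2-TZVP should lie within 2.7 kcal/mol of that: eight of ten or more of the counted steps lay inside. If nothing is added, this step's barrier at B3LYP-D3(BJ)/def2-SVP is 2.7 kcal/mol off the one at ωB97M-V/def2-TZVP; once the median is added the distance is 1.6 kcal/mol (the sum: 71.3 kcal/mol): within the allowance. This step belongs to the 178 steps counted.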